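Let us put on the board what the forecaster could see, and what not. It could see the reactant `C/[C:5](=[N:8]/[N:2](C)O)[C:4](N)=O` and the two products `C[N:2](O)[C:4](N)=O` and `C[C:5]#[N:8]`, the list of bonds that change, and the method that was going to be used. It saw no energy, no length and no bond order from the calculation.

We read the drawing ourselves for a moment. N2 carries a methyl group and a hydroxyl group and is joined to N8. N8 is doubly bonded to C5, which bears a methyl group and the carbonyl carbon C4 of the primary amide. In this step N2-C4 forms, C4-C5 breaks and N2-N8 breaks. The amide carbon therefore moves from carbon to nitrogen, and C5 leaves with N8 as the nitrile. The reacting atoms N2, N8, C5 and C4 close a ring of four atoms at the transition state.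

Now the reasoning from the structures alone. The forecaster reasoned that a shift across so small a ring should be costly, since the forming and breaking bonds would overlap poorly while the pi system is rearranged. It thought that the hydroxyl oxygen on N2 would make N2 a better nucleophile toward C4 and would also weaken the bond between the two nitrogens. The forecaster argued that the amide nitrogen on C4 would slow the attack. The methyl group on C5 was expected to count for little. On balance the forecaster expected a barrier that is high for a thermal step but short of extreme. The forecaster judged that the step should release energy, and that this would keep the transition state in the middle of the path. For the geometry it pictured C4-C5 stretched beyond a single bond but still attached, and it expected N2-C4 to be partly made at a somewhat smaller distance than that.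

We turn to the optimised saddle point, starting with the new bond. The computed geometry has N2-C4 at 1.68 Å at the transition state, against N2-C4 at 1.38 Å at the product end of the path. On this distance, the blind forecast of 1.85 Å for N2-C4 at the transition state is 0.17 Å longer than the calculated value. The bond that lets the amide carbon go starts with C4-C5 at 1.53 Å at the reactant end of the path, and the saddle point shows C4-C5 at 1.74 Å at the transition state. The forecast of 1.95 Å for C4-C5 is 0.21 Å longer than the calculated value. The third bond of the ring goes from N2-N8 at 1.41 Å at the reactant end of the path to N2-N8 at 2.03 Å at the transition state.

How far has each bond come? One convention is needed here: charges are IAO charges and bond orders are Wiberg bond orders in the IAO basis, at B3LYP-D3(BJ)/def2-SVP. By that measure N2-C4 stands at 58% of its change in bond order at the transition state, and N2-N8 stands at 55% of its change in bond order. For the carbon-carbon bond, C4-C5 stands at 38% of its change in bond order. Over the ring as a whole, the three forming and breaking bonds have made 51% of their change in bond order on average. Regarding the place of the saddle point on the path, the blind forecast that the transition state would be central holds: the saddle point is central.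

What remains is the height of the climb. We fix the bookkeeping once: unless something else is named, an energy here is an electronic energy at M06-2X/def2-TZVP on geometries from B3LYP-D3(BJ)/def2-SVP in the gas phase, and a barrier is counted from the minimum at the reactant end of the path. For the whole step the calculation gives a -30.9 kcal/mol reaction energy in electronic energy between the minima at the two ends of the path at M06-2X/def2-TZVP//B3LYP-D3(BJ)/def2-SVP in the gas phase. To reach the four-atom ring the molecule has to pass a barrier in electronic energy above the minimum at the reactant end of the path at M06-2X/def2-TZVP//B3LYP-D3(BJ)/def2-SVP in the gas phase that comes to 66.3 kcal/mol. As to that height, the blind forecast of 38.0 kcal/mol for the barrier in electronic energy above the minimum at the reactant end of the path at M06-2X/def2-TZVP//B3LYP-D3(BJ)/def2-SVP in the gas phase lies 28.3 kcal/mol under the calculated value.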